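`COC(=O)C[N+:9](=[CH2:6])[O-:8].C/[CH:7]=[CH:3]/C`

The first thought on seeing the structures would go to the two ends of the left-hand molecule, C6 and O8. The drawing is `COC(=O)C[N+:9](=[CH2:6])[O-:8].C/[CH:7]=[CH:3]/C>>COC(=O)C[N:9]1[CH2:6][C@H:7](C)[C@@H:3](C)[O:8]1`. As drawn, from left to right, this step is a 1,3-dipolar cycloaddition of a nitrone to an alkene. Partner A is `[CH2:6]=[N+:9]([O-:8])CC(=O)OC`, which bears C6, O8 and N9, and partner B is `C/[CH:7]=[CH:3]/C`, which bears C3 and C7.

The drawing can be read plainly. In partner A, C6 is doubly bonded to N9, which bears a formal plus charge, and O8 bears a formal minus charge. The ester group stands one carbon away from N9. In partner B, C7 and C3 are joined by the double bond, and each carries one methyl group. Two bonds form, C6-C7 and O8-C3. The product is a five-membered ring of N9, C6, C7, C3 and O8, and C7 and C3 are its two stereocentres. C6-N9 drops to a single bond, and C7-C3 drops to a single bond.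

The forecaster reasoned that the ester group would pull only weakly on the dipole. It reasoned that a plain alkene and such a dipole would interact moderately. The forecaster argued that counting free energy from separate molecules would add an entropic cost on top of the electronic barrier. Turning to the geometry, one would expect C6 to be the open end, with the main orbital overlap lying between C6 and C7. The forecaster reasoned that the methyl group on C3 and the lone pairs of O8 would hold O8-C3 slightly back. Both new bonds should still lie beyond their product lengths yet within bonding range. The forecaster concluded that the transition state would stand centrally along the path.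

In the calculation, the path runs in one stage, and the saddle point carries a single imaginary frequency of 411i cm-1. The optimised structure has C6-C7 at 2.17 Å at the transition state. The forecast of 2.18 Å for C6-C7 came out 0.01 Å too long, which counts as a hit. On the oxygen side the structure has O8-C3 at 2.17 Å; the forecast of 2.28 Å for O8-C3 came out 0.11 Å too long, which counts as a hit. Of the stretching of the two forming bonds in the imaginary mode, C6-C7 makes up 64%. Once the ring is closed, the path ends with C6-C7 at 1.53 Å at the product end of the path and O8-C3 at 1.42 Å.

Lengths alone leave open how much bonding has taken place. Bond orders are Wiberg bond orders in the IAO basis and charges are IAO charges, at B3LYP-D3(BJ)/def2-SVP. The two new bonds show a C6-C7 bond order of 0.39 at the transition state and an O8-C3 bond order of 0.31. The bonds of the starting molecules stand at a C6-N9 bond order of 1.36, a C7-C3 bond order of 1.51 and an N9-O8 bond order of 1.21. C6-C7 has made 40% of its change in bond order, and O8-C3 has made 33% of its change in bond order. On average the two forming bonds stand at 36% of their change in bond order. The blind forecast that the transition state would be central does not hold: this is an early transition state.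

Next come the orbitals and the energies. Here the level is ωB97M-V/def2-TZVP//B3LYP-D3(BJ)/def2-SVP in the gas phase, energies are told in free energy (low modes after Grimme, 1 M) and a barrier is measured from the separated molecules, save where something else is named. For the dipole side, the calculation places the HOMO of partner A at -6.3 eV at B3LYP-D3(BJ)/def2-SVP and the LUMO of partner A at -0.9 eV at B3LYP-D3(BJ)/def2-SVP. For the alkene side, it places the HOMO of partner B at -6.6 eV at B3LYP-D3(BJ)/def2-SVP and the LUMO of partner B at 0.7 eV at B3LYP-D3(BJ)/def2-SVP. The gap from the HOMO of partner A to the LUMO of partner B at B3LYP-D3(BJ)/def2-SVP, 7.0 eV, is larger than the gap from the HOMO of partner B to the LUMO of partner A at B3LYP-D3(BJ)/def2-SVP, 5.7 eV. Electrons move across the new contacts in small measure: partner B has given up 0.04 e of charge at the transition state, and partner A has taken up 0.04 e of charge at the transition state.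

The whole step comes to a -22.5 kcal/mol reaction energy in free energy (low modes after Grimme, 1 M) between the separate, relaxed molecules of the two sides at ωB97M-V/def2-TZVP//B3LYP-D3(BJ)/def2-SVP in the gas phase. What does it cost to bend the two molecules into their saddle-point shapes? The electronic distortion energy of partner B at B3LYP-D3(BJ)/def2-SVP in the gas phase, 10.0 kcal/mol, is smaller than that of partner A, 14.6 kcal/mol. The 14.6 kcal/mol of electronic energy to distort partner A, the 10.0 kcal/mol of electronic energy to distort partner B and the electronic interaction energy of -16.2 kcal/mol between them add up to the barrier of 8.4 kcal/mol in electronic energy above the separated molecules at B3LYP-D3(BJ)/def2-SVP in the gas phase. For the full climb, the calculation arrives at a 28.0 kcal/mol barrier in free energy (low modes after Grimme, 1 M) above the separated molecules at ωB97M-V/def2-TZVP//B3LYP-D3(BJ)/def2-SVP in the gas phase. The blind forecast of 27.0 kcal/mol for the barrier in free energy (low modes after Grimme, 1 M) above the separated molecules at ωB97M-V/def2-TZVP//B3LYP-D3(BJ)/def2-SVP in the gas phase came out 1.0 kcal/mol too low, which counts as a hit.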